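Look at the reaction as drawn, `C[C:7](=[CH2:8])[CH:2](N)[NH:5]C>>C[C:7]1([NH:5]C)[CH2:8][CH:2]1N`, and you find an amino group and a methylamino group on one carbon, right next to an alkene carbon that bears a methyl group.

The class of this step gathers steps that start from one molecule, drawn from two public data sets and recomputed alike, in each of which, as here, a carbon-carbon bond forms, a carbon-nitrogen bond forms, a carbon-nitrogen bond breaks and a carbon-carbon double bond becomes a single bond. Membership goes by the changing bonds and by which of them share an atom, not by what else the molecule bears; the largest member has 10 non-hydrogen atoms.

What do you have on the left? An open-chain alkene with a saturated carbon, C2, which carries one hydrogen, the amino group and N5. And N5? It bears one hydrogen and a methyl group, and its bond to C2 joins it to the chain. C2 is bonded to C7, the inner alkene carbon, and C7 also holds the methyl group. C8, the other end of the double bond, is a methylene end with no group of its own.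

Which bonds change? C2-N5 breaks and N5-C7 forms. In the same step C2-C8 forms, and C7-C8 drops to a single bond. At the saddle point the reacting atoms form a ring of four atoms.

What is new on the right? A ring of three carbons, made of C2, C7 and C8. C7 now bears the methyl group and the methylamino nitrogen N5, while C2 bears the amino group and one hydrogen.

Geometries from B3LYP-D3(BJ)/def2-SVP; on them electronic energies in the gas phase, barriers from the minimum at the reactant end of the path.

The barrier of this step: 74.2 kcal/mol at B3LYP-D3(BJ)/def2-SVP; 77.2 kcal/mol at ωB97M-V/def2-TZVP; the move, +3.0 kcal/mol. In its class, 182 steps computed alike, the same change comes to -1.7 kcal/mol in the median and to between -3.8 kcal/mol and +2.4 kcal/mol in eight of ten: this step lies over the upper end of that span. Here the allowance outweighs the class's median move, -1.7 kcal/mol; take the barrier at B3LYP-D3(BJ)/def2-SVP of a next step computed alike and add the median of its class; the barrier at ωB97M-V/def2-TZVP should lie within 4.1 kcal/mol of that: eight of ten or more of the counted steps lay inside. With nothing added this step's barriers at B3LYP-D3(BJ)/def2-SVP and at ωB97M-V/def2-TZVP lie 3.0 kcal/mol apart; the sum with the median, 72.5 kcal/mol, is 4.7 kcal/mol off, outside the allowance; here the barrier at B3LYP-D3(BJ)/def2-SVP taken as it is lies nearer than the sum. This step is one of the 182 steps counted.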